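Look first at what sits on the reacting atoms in `Clc1ccccc1C[C:2]#[CH:1].C[B:3](Cl)[Cl:5]>>C[B:3](Cl)/[C:2](Cc1ccccc1Cl)=[CH:1]\[Cl:5]`. On the alkyne, C1 carries a hydrogen and nothing else. C2 carries a methylene group, and that methylene leads to a benzene ring with a chlorine on the neighbouring ring carbon. Boron B3 carries a methyl group and two chlorines, and Cl5 is one of those two. On the right of the arrow, B3 sits on C2 and Cl5 sits on C1, while B3 keeps its methyl group and its other chlorine. Two bonds form, C2-B3 and C1-Cl5, and B3-Cl5 breaks. C2-C1 is drawn triple on the left and double on the right.

As drawn, from left to right, this step is a haloboration of an alkyne, boron and the halogen adding to one side over four centres.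

When I plan a reaction, I ask how high the barrier is. For this saddle point, that question opens two others. Where does the count start? And what happens to the height when another method prices the same structures?

Any answer needs a stated convention. The setting, unless another is named: electronic energy, ωB97M-V/def2-TZVP//B3LYP-D3(BJ)/def2-SVP, the gas phase, with a barrier measured from the separated molecules. For this step the calculation finds a barrier that comes to 17.8 kcal/mol in electronic energy above the separated molecules at ωB97M-V/def2-TZVP//B3LYP-D3(BJ)/def2-SVP in the gas phase.

That count begins with the two molecules apart. They can also settle against each other as a pair, and that minimum is a starting point of its own. From there the same saddle point has a barrier that comes to 21.3 kcal/mol in electronic energy above the complex of the two partners at ωB97M-V/def2-TZVP//B3LYP-D3(BJ)/def2-SVP in the gas phase. How wide is the gap between the two zeros? Counted from the complex of the two partners the barrier in electronic energy at B3LYP-D3(BJ)/def2-SVP in the gas phase is 5.5 kcal/mol higher than counted from the separated molecules. The depth of the complex is no sharp number here: in a double-zeta basis close partners borrow each other's basis functions, and that lowers both the complex and the transition state by a few kcal/mol against the separated molecules.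

Now leave the structures alone and change only the method that prices them. What does the same saddle point cost then? On the geometries optimised at B3LYP-D3(BJ)/def2-SVP, the saddle point's and those of the minima on both sides, the barrier in electronic energy above the separated molecules in the gas phase comes to 13.2 kcal/mol at B3LYP-D3(BJ)/def2-SVP, 18.4 kcal/mol at M06-2X/6-311+G(d,p), 20.5 kcal/mol at M06-2X/def2-TZVP and 17.8 kcal/mol at ωB97M-V/def2-TZVP. Taking the shifts one at a time, in electronic energy in the gas phase, the change from B3LYP-D3(BJ)/def2-SVP to M06-2X/6-311+G(d,p)//B3LYP-D3(BJ)/def2-SVP raises the barrier, counted from the separated molecules, by 5.2 kcal/mol. Alongside it, in electronic energy in the gas phase, the change from B3LYP-D3(BJ)/def2-SVP to M06-2X/def2-TZVP//B3LYP-D3(BJ)/def2-SVP raises the barrier, counted from the separated molecules, by 7.3 kcal/mol.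

That leaves the far end of the path, where the new boron compound stands. The path shows a reaction energy of -10.7 kcal/mol in electronic energy between the minima at the two ends of the path at B3LYP-D3(BJ)/def2-SVP in the gas phase. The step has a reaction energy of -9.0 kcal/mol in electronic energy between the minima at the two ends of the path at ωB97M-V/def2-TZVP//B3LYP-D3(BJ)/def2-SVP in the gas phase.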